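Let me look at the step as drawn: `O=[N+]([O-])c1ccc([C:9]2=[CH:1][C@@H:7]3O[C@H:4]2[CH:3]=[CH:8]3)cc1>>O=[N+]([O-])c1ccc([C:9]#[CH:1])cc1.o1[cH:7][cH:8][cH:3][cH:4]1`. C4 and C7 are the bridgehead carbons, and the ring oxygen links them. C9 bears a benzene ring with a nitro group para to it. C1 bears a hydrogen, and C9-C1 is the double bond next to those bridgeheads. C3 and C8 each bear a hydrogen and share the other double bond. Two bonds must break: C7-C1 and C4-C9. C9-C1 is drawn double in the reactant and triple in the product. C8-C3 drops to a single bond. C7-C8 rises to a double bond, and so does C3-C4.

As drawn, from left to right, this step is a retro-Diels-Alder loss of an alkyne from a 7-oxanorbornadiene to a furan.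

Now my questions. How high is the saddle point? Does one number answer that? Which kind of energy do I quote, and from which zero do I count? Where does the step end?

I need an energy now. Energies are given in electronic energy at ωB97M-V/def2-TZVP//B3LYP-D3(BJ)/def2-SVP in the gas phase, unless something else is named, and a barrier is counted from the reactant at its lowest located minimum. I start from the bare figure. The calculation gives a 42.0 kcal/mol barrier in electronic energy above the reactant at its lowest located minimum at ωB97M-V/def2-TZVP//B3LYP-D3(BJ)/def2-SVP in the gas phase. That is my reference.

I go on to the next kind of energy. Now the zero-point term comes in, and the step carries a 39.1 kcal/mol barrier in electronic energy with zero-point energy above the reactant at its lowest located minimum at ωB97M-V/def2-TZVP//B3LYP-D3(BJ)/def2-SVP in the gas phase.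

The enthalpy of activation is the difference in enthalpy between the saddle point and the reactant, with the thermal energy of the vibrations included. For this step I write down a 39.8 kcal/mol barrier in enthalpy above the reactant at its lowest located minimum at ωB97M-V/def2-TZVP//B3LYP-D3(BJ)/def2-SVP in the gas phase.

Free energy comes next, and I begin with the plain harmonic treatment. The step has a 38.1 kcal/mol barrier in free energy (harmonic, 1 atm) above the reactant at its lowest located minimum at ωB97M-V/def2-TZVP//B3LYP-D3(BJ)/def2-SVP in the gas phase. Then I switch the treatment of the low modes and note a 38.4 kcal/mol barrier in free energy (low modes after Grimme, 1 atm) above the reactant at its lowest located minimum at ωB97M-V/def2-TZVP//B3LYP-D3(BJ)/def2-SVP in the gas phase.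

The standard state is the last switch among the kinds. With the low modes after Grimme, the step carries a 38.4 kcal/mol barrier in free energy (low modes after Grimme, 1 M) above the reactant at its lowest located minimum at ωB97M-V/def2-TZVP//B3LYP-D3(BJ)/def2-SVP in the gas phase. With the harmonic treatment, it carries a 38.1 kcal/mol barrier in free energy (harmonic, 1 M) above the reactant at its lowest located minimum at ωB97M-V/def2-TZVP//B3LYP-D3(BJ)/def2-SVP in the gas phase.

Now the zero. This step starts from one molecule, so I have no partners to separate. The path has a minimum at its reactant end, and that minimum is a starting point of its own. Taken from there, the step has a 42.0 kcal/mol barrier in electronic energy above the minimum at the reactant end of the path at ωB97M-V/def2-TZVP//B3LYP-D3(BJ)/def2-SVP in the gas phase.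

Where does the step lead?

I note a 9.3 kcal/mol reaction energy in electronic energy between the minima at the two ends of the path at ωB97M-V/def2-TZVP//B3LYP-D3(BJ)/def2-SVP in the gas phase.

I also note a 5.9 kcal/mol reaction energy in electronic energy between the minima at the two ends of the path at B3LYP-D3(BJ)/def2-SVP in the gas phase.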